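Notes to self on a pair of hydrogen shifts. Read the drawings before anything else. The hydrogen member is `C/[CH:5]=[C:6](/N)[CH:2]=O>>C[CH2:5][C:6](N)=[C:2]=O` and the hydroxy member is `C/[C:5](O)=[C:6](/N)[CH:2]=O>>C[CH:5](O)[C:6](N)=[C:2]=O`. In both reactants C2 is the formyl carbon and carries H2 and the carbonyl oxygen. C6 sits between C2 and C5 and bears the amino group. C5 bears a methyl group in both. The one change is the other group on C5: a hydrogen in one reactant, a hydroxy group in the other. That puts the change directly on an atom that takes up a new bond.

What the drawings demand: C2-H2 breaks and C5-H2 forms. The double bond drawn between C5 and C6 in the reactant is drawn between C6 and C2 in the product, where C2 is the central carbon of a ketene. The reacting atoms H2, C2, C6 and C5 make a ring of four at the saddle point.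

Now the blind forecast, made from the structures alone. The forecaster reasoned that a hydroxy group on C5 would donate into the double bond that has to go. It thought that this extra stabilisation of the reactant would be given up once C5 is saturated, and that the transition state would share in the loss. The forecaster argued, mistakenly, that the hydroxy group and the formyl group lie on the same side of the double bond; as drawn, they lie on opposite sides. From that mistaken premise, it expected an attractive contact between the hydroxyl hydrogen and the carbonyl oxygen to stabilise the reactant further. The forecaster judged that C5 would have little room for H2 beside a methyl and a hydroxy group. The hydrogen member should therefore need the smaller activation, by a moderate margin.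

Convention for what comes next: energies are given in electronic energy at B3LYP-D3/TZVP in the gas phase, unless something else is named, and a barrier is counted from the reactant as the data set optimised it on its own. The energies are the RGD1 data set's own, at B3LYP-D3/TZVP; the set assigned each saddle point to its reaction with a trained classifier and reports no path followed from any of them at a DFT level; bond orders and charges are ours, at B3LYP-D3(BJ)/def2-SVP on the data set's geometries.

On the two barriers: the blind forecast that the hydrogen member would have the lower barrier does not hold: the barrier in electronic energy at B3LYP-D3/TZVP in the gas phase (above the reactant as the data set optimised it on its own) for the hydrogen member, 68.2 kcal/mol, is higher than that for the hydroxy member, 59.5 kcal/mol. For the difference the calculation gives this much: the barrier in electronic energy at B3LYP-D3/TZVP in the gas phase (above the reactant as the data set optimised it on its own) of the hydroxy member lies 8.7 kcal/mol below that of the hydrogen member. On the size of the gap: the blind forecast of 4.0 kcal/mol for the gap by which the hydrogen member would lie below the other, both barriers taken in electronic energy at B3LYP-D3/TZVP in the gas phase (above the reactant as the data set optimised it on its own), came out 12.7 kcal/mol too large.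

Then the saddle points, one bond at a time. The changed group stands on C5. The bond to ask about is C5-H2, with C2-H2 beside it. By the calculation, C5-H2 at the transition state of the hydrogen member, 1.50 Å, is longer than C2-H2, 1.41 Å. For the other one, C2-H2 at the transition state of the hydroxy member, 1.39 Å, is shorter than C5-H2, 1.53 Å. A word on definitions: the bond orders are of Wiberg's kind, in the IAO basis, at B3LYP-D3(BJ)/def2-SVP on the data set's geometries. Side by side, the two members are about the same in the C2-H2 distance, the mean share of their change in bond order that the two forming and breaking bonds have made and the synchronicity, all at the transition state. On position, the transition state is central in both members. For the product side the calculation says that the reaction energy in electronic energy at B3LYP-D3/TZVP in the gas phase (between the molecules of the two sides, each as the data set optimised it on its own) for the hydroxy member, 18.6 kcal/mol, is higher than that for the hydrogen member, 12.2 kcal/mol.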